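How far along its path does the saddle point of this step lie, and where does that place the step among others of its class?

At the reactant end of the path, before any bond has started to change, stand the two molecules on the left of this reaction: `COC(=O)[CH:6]=[N+:8]=[N-:2].CC[C:7](C)=[CH2:1]>>CC[C@:7]1(C)[C@H:6](C(=O)OC)[N:8]=[N:2][CH2:1]1`. As drawn, from left to right, this step is a 1,3-dipolar cycloaddition of a diazo compound to an alkene.

The molecule `COC(=O)[CH:6]=[N+:8]=[N-:2]` is the diazo compound. Its reacting atoms run in a chain from C6 through N8 to N2. C6 bears one hydrogen and an ester group, whose carbonyl carbon is bonded directly to C6 and whose single-bonded oxygen carries a methyl group. N8 is the central nitrogen, with the formal positive charge, and N2 is the terminal nitrogen, with the formal negative charge. The molecule `[CH2:1]=[C:7](C)CC` is the alkene, and its double bond joins C7 to C1. C1 is a methylene end and bears two hydrogens. C7 bears a methyl group and an ethyl group, and it has no hydrogen.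

Across the path, two bonds form. C6-C7 is a new bond between the carbon that bears the ester group and the alkene carbon that bears the two alkyl groups. N2-C1 is a new bond between the terminal nitrogen and the methylene end. The drawn structures show two further changes: C6-N8 drops to a single bond, and C7-C1 drops to a single bond. N8-N2 is drawn as a double bond on both sides of the reaction.

The product `CC[C@@:7]1(C)[CH2:1][N:2]=[N:8][C@H:6]1C(=O)OC` is one molecule with a five-membered ring, whose atoms in sequence are C7, C6, N8, N2 and C1, with C1 bonded back to C7. In this ring C6 bears its hydrogen and the ester group and is bonded to N8. C7 bears the methyl and ethyl groups and has four carbon neighbours. C1 is a methylene group between N2 and C7. As drawn, C6 and C7 are both stereocentres in the product.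

How far a bond has come means the share that it has made of its change in Wiberg bond order between the path's two ends; energies are electronic, at B3LYP-D3(BJ)/def2-SVP, in the gas phase, counted from the complex of the two partners. The barrier comes to 23.5 kcal/mol, the reaction energy to -17.3 kcal/mol. The saddle point in numbers: C6-C7 2.27 Å (bond order 0.34) and N2-C1 2.13 Å (bond order 0.39). 37%: so far, on the mean, the two forming bonds have come at the saddle point; over 657 steps of the class, computed alike, the median is 34%, and the middle eight tenths run from 27% to 39%: this step lies inside that span. Up to a reaction energy of -23.3 kcal/mol, their median, these steps make up the more downhill half, with saddle points at a median of 32%; the other half at 37%: in this class the bonds have come less far at the saddle points of the more downhill steps; this step is of the less downhill half. Three classes, computed alike and ordered by their median reaction energies, each with that median and, behind it, the median of how far the bonds have come at its saddle points: 223 steps of the kind a 1,3-dipolar cycloaddition of a nitrone to an alkyne: -43.3 kcal/mol, 31%; this step's own class, 657 steps: -23.3 kcal/mol, 34%; 46 steps of the kind a 1,3-shift of a silyl group from nitrogen to oxygen: +9.2 kcal/mol, 51%. A next step of this step's class has 7 points to allow for around the class's median: eight of ten or more of its steps keep within that; less far the more downhill that next step is. For steps of this kind the more reliable ωB97M-V/def2-TZVP puts the reaction energy about 8 kcal/mol lower than B3LYP-D3(BJ)/def2-SVP does, which would make it about -25 kcal/mol for this step. At ωB97M-V/def2-TZVP the median reaction energy for this step's class would be about -31 kcal/mol in place of -23.3 kcal/mol.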